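On seeing `c1(ccc(cc1)C(=O)/[CH:5]=[CH:4]/c1oc2c(cccc2)c1)N1CCN(CC1)CCN(C)C.[cH:1]1[cH:7]o[cH:6][cH:9]1>>c1c([C@@H:4]2[C@@H:5](C(c3ccc(N4CCN(CCN(C)C)CC4)cc3)=O)[C@H:7]3O[C@@H:6]2[CH:9]=[CH:1]3)oc2ccccc12`, the forecaster thought of the furan as a poor partner. In kind, the step is a Diels-Alder reaction.

Let us read the drawing together. The substrate carries a ketone on C5, and C4 bears the benzofuranyl group. What changes between the two sides? Two bonds form, C4-C6 and C5-C7. C5-C4 becomes single. In the product C9 and C1 are joined by a double bond, and an oxygen atom bridges C6 and C7.

The forecaster had the drawings, the changing bonds, the method and what was asked, but no number. So how high should the barrier be? The forecaster reasoned that the furan would have to sacrifice the stabilisation of its ring. It judged the enone double bond to be only moderately activated. The forecaster argued that the ketone would withdraw electrons. It also argued that the piperazine nitrogen para on the aryl ring would reduce the carbonyl's demand for electrons. The forecaster thought the conjugation of the benzofuranyl group with the alkene would have to be given up as C4 pyramidalised. The forecaster inferred a value for the barrier from these costs.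

And the two new bonds at the saddle point, what would you look for there? The forecaster assumed that C4 would be the electrophilic end as the beta carbon of the enone. Negative charge should then spread from C5 into the carbonyl. The forecaster thought the benzofuranyl group would moderate this imbalance, since it would stabilise radical or cationic character on C4. The forecaster expected the two lengths to differ, with C4-C6 the shorter and C5-C7 the longer.

Now to the calculation. Gas-phase electronic energy is meant, counted from the complex of both partners. Energies and structures rest on OrbMol v2, a neural network potential. The potential was fitted to ωB97M-V/def2-TZVPD. A small network trained on similar steps at the potential's target DFT level corrected geometries and energies alike.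

How large is the barrier, then? For this step the computation finds a 26.5 kcal/mol barrier. The blind forecast of 26.0 kcal/mol for the barrier lies 0.5 kcal/mol under the calculated value. A single conformer and arrangement of the partners was followed, and a lower one is not ruled out.

And the energy balance of the step? The computed structures give a -3.1 kcal/mol reaction energy from start to end of the path.

What do the new bonds look like in the product? The computed structure has C4-C6 measuring 1.57 Å at the path's product end and a C5-C7 distance of 1.57 Å at the end of the path.

Now look at the saddle point itself. GFN2-xTB provided both the charges and the Wiberg bond orders. The two new bonds there show a bond order of 0.37 for C4-C6 at the saddle and a bond order of 0.36 for C5-C7. Turn to the carbon-carbon double bond of the enone, which shows a bond order of 1.38 for C5-C4. Inside the furan ring you find a bond order of 1.29 for C6-C9, a bond order of 1.56 for C9-C1 and a bond order of 1.30 for C1-C7.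

What about charge between the partners? The substrate has taken up electron density at the saddle point, and the furan has given up electron density at the transition state.

That leaves the lengths of the two new bonds. The computed saddle point has C4-C6 measuring 2.08 Å. The guess of 2.10 Å for C4-C6 is 0.02 Å longer than the calculated value. C5-C7 in the transition state, 2.12 Å, is longer than C4-C6, 2.08 Å. The blind forecast of 2.35 Å for C5-C7 at the transition state is 0.23 Å longer than the calculated value.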